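The question: which bonds change in `C[C:7]1=[CH:5][C@@H:1](c2cccnc2)[O:2]1>>C[C:7](/[CH:5]=[CH:1]/c1cccnc1)=[O:2]`, and what barrier does this step have?

C1 carries one hydrogen and a pyridine ring, attached through the ring carbon meta to the ring nitrogen. Its neighbour C5 carries one hydrogen, C7 carries a methyl group, and O2 has no substituent, being bonded to C1 and C7 alone. As drawn, from left to right, this step is a four-electron ring opening of a 2H-oxete.

The reactant is a single ring of four atoms, three carbons and one oxygen, joined in the sequence C1, C5, C7, O2 and closed by the bond from O2 back to C1. Its ring double bond is C7-C5, and O2 sits on the alkene carbon C7, so the ring is a cyclic enol ether. C1 has four different neighbours, namely O2, C5, hydrogen and the pyridine carbon, and is a stereocentre.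

One molecule goes in and one comes out. Each hydrogen stays on its carbon, the methyl group stays on C7 and the pyridine ring stays on C1. O2-C1 breaks, and the ring opens. O2-C7 rises to a double bond. C5-C1 rises to a double bond. C7-C5 drops to a single bond.

The product `C[C:7](=[O:2])/[CH:5]=[CH:1]/c1cccnc1` is an open chain with two new double bonds. C7 is now a ketone carbon bearing the methyl group, and O2 is a carbonyl oxygen with C7 as its one neighbour. C1 is now an alkene carbon, no longer a stereocentre, and the acetyl group on C5 and the pyridine ring on C1 are drawn trans across C5-C1.

Counted from the reactant at its lowest located minimum: electronic energies, gas phase, geometries from B3LYP-D3(BJ)/def2-SVP throughout. 24.6 kcal/mol at M06-2X/def2-TZVP, 22.1 kcal/mol at ωB97M-V/def2-TZVP: this step's barrier moves by -2.5 kcal/mol between the two. Eight of ten of the 206 steps of its class computed alike show a move between -3.1 kcal/mol and -2.3 kcal/mol, with a median of -2.7 kcal/mol: this step lies inside that span. What to allow for on a next step of this class computed alike: 0.4 kcal/mol around the barrier at M06-2X/def2-TZVP with the class's median added, as in eight of ten or more of these steps. This step's own sum, 21.9 kcal/mol, misses its barrier at ωB97M-V/def2-TZVP by 0.2 kcal/mol: within the allowance; with nothing added the two barriers lie 2.5 kcal/mol apart; this step is one of the 206 steps counted.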